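The bonds to be made and broken can be read off the drawn reaction, `[CH:3]#[N+:2][CH2-:9].CC(=O)N(C)[C:8](C)=[CH2:7]>>CC(=O)N(C)[C@:8]1(C)[CH:3]=[N:2][CH2:9][CH2:7]1`. As drawn, from left to right, this step is a 1,3-dipolar cycloaddition of a nitrile ylide to an alkene. Two bonds have to be made, C3-C8 and C9-C7, and none of the drawn links comes apart. Of the bonds already present, C8-C7 drops to a single bond.

The nitrile ylide is a chain of three heavy atoms. C3, at one end, bears a single hydrogen and is triply bonded to N2, which carries the formal plus charge. N2 is singly bonded to C9, a methylene end with two hydrogens and the formal minus charge. The two ends of this chain, C3 and C9, are the atoms that take up the new bonds.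

The alkene partner has a terminal methylene, C7, with two hydrogens. Its other alkene carbon, C8, bears a methyl group and an amide nitrogen. That nitrogen carries a methyl group and an acetyl group, and it is joined to the alkene directly. C3 pairs with the substituted carbon C8, and C9 pairs with the unsubstituted carbon C7.

The product has a new ring of five members, made up of C3, N2, C9, C7 and C8. C8 now carries the methyl group, the amide nitrogen, C3 and C7, and it is drawn as a stereocentre of one configuration. C3 keeps its hydrogen and has a double bond to N2. C9 and C7 are neighbouring ring methylene groups, and the formal charges are gone.

Counted from the separated molecules: electronic energies, gas phase, geometries from B3LYP-D3(BJ)/def2-SVP throughout. 7.8 kcal/mol at B3LYP-D3(BJ)/def2-SVP, 9.8 kcal/mol at B3LYP-D3(BJ)/def2-TZVP: this step's barrier moves by +2.0 kcal/mol between the two. The 102 steps of its class computed alike show +1.8 kcal/mol in the median for that change, eight of ten between +1.4 kcal/mol and +2.2 kcal/mol: this step lies inside that span. Add the class's median to a barrier at B3LYP-D3(BJ)/def2-SVP: in eight of ten or more of these steps the sum lay within 0.4 kcal/mol of the barrier at B3LYP-D3(BJ)/def2-TZVP; on a next step of the class allow for as much. For this step the sum is 9.6 kcal/mol and the barrier at B3LYP-D3(BJ)/def2-TZVP 9.8 kcal/mol: 0.2 kcal/mol apart, within the allowance.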